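What can be read off the drawing before any number is asked for? The reactant `N[C:8](N)=[CH:3][N:2]=[CH2:9]` is an open chain of four reacting atoms. C8 carries two amino groups and is drawn with a double bond to C3. C3 bears one hydrogen and is singly bonded to N2. N2 is doubly bonded to C9, a methylene end. The product `N[C:8]1(N)[CH2:9][N:2]=[CH:3]1` is a ring of four atoms in which C8 still holds both amino groups.

Which bonds have to change? C8-C9 forms, and that is the only new bond. C8-C3 drops to a single bond. C3-N2 rises to a double bond. C9-N2 drops to a single bond. Nothing breaks.

What would one say from the structures alone? The forecaster reasoned that the amino groups make C8 the pushing end and C9 the receiving end of the chain. It reasoned that this polarity should bring the barrier down from what a plain carbon chain would need. The forecaster thought that building the small ring and giving up the conjugation of the open chain would cost energy. It concluded that the step should be uphill, and that the transition state should therefore be late. The forecaster argued that only one bond forms, and that the double bonds should shift smoothly along with it, so that the path would run in one stage.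

A sceptic needs conventions before numbers. For the energies, barriers are counted from the minimum at the reactant end of the path; unless something else is named they are given in electronic energy, in the gas phase, at B3LYP-D3(BJ)/def2-SVP. For the electronic bookkeeping, the charges are IAO charges and the bond orders are of Wiberg's kind, in the IAO basis.

Where do the two chain ends stand at the start of the stretch, and what has the molecule paid by then? In the calculation, at 5% of the stretch of the path in which the bonds change the electronic energy at B3LYP-D3(BJ)/def2-SVP in the gas phase is 30.6 kcal/mol above the minimum at the reactant end of the path, with C8-C9 at 2.47 Å (bond order 0.14).

How high is the top? The path's own summit is a barrier in electronic energy above the minimum at the reactant end of the path at B3LYP-D3(BJ)/def2-SVP in the gas phase that comes to 44.1 kcal/mol. Single points on the same geometries yield a barrier in electronic energy above the minimum at the reactant end of the path at ωB97M-V/def2-TZVP//B3LYP-D3(BJ)/def2-SVP in the gas phase that comes to 41.9 kcal/mol. On the height, the blind forecast of 36.0 kcal/mol for the barrier in electronic energy above the minimum at the reactant end of the path at B3LYP-D3(BJ)/def2-SVP in the gas phase came out 8.1 kcal/mol too low.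

Where along the stretch does that summit lie? The computed path says that the transition state comes at 42% of the stretch of the path in which the bonds change. As to its position, the blind forecast that the transition state would be late does not hold: judged by how far the bond changes have come, the transition state is central.

What remains to be checked is the ground just past the summit, with an eye on the distance between C8 and C9 and on the energy there. Beyond the top, at 49% of the stretch of the path in which the bonds change the electronic energy at B3LYP-D3(BJ)/def2-SVP in the gas phase is 43.3 kcal/mol above the minimum at the reactant end of the path, with C8-C9 at 2.12 Å (bond order 0.57).

Does anything interrupt the way from chain to ring? The blind forecast that the path would run in one stage holds: the path has a single stage.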